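What could the forecaster see? The two drawn structures, the list of bonds that change, and the question. It saw no number of any kind. I put myself in the same seat and read the structures myself.

The reactant is `C[C:6](=O)[CH:1](N)[C:8](C)=[C:3]=O`. C1 carries the amino group, one hydrogen, the acetyl carbon C6 and C8. C8 carries a methyl group and is doubly bonded to C3, which is doubly bonded to oxygen. The product is `C[C:6](=O)[C:3](=O)/[C:8](C)=[CH:1]\N`. There C6 is bonded to C3. So the acetyl group changes its place of attachment. C6-C1 breaks. C3-C6 forms. C3-C8 drops to a single bond. C8-C1 rises to a double bond. The reacting atoms are C1, C8, C3 and C6, so the ring at the saddle point has four atoms. Nothing is lost and nothing is gained; one molecule gives one molecule.

Now the forecast. The forecaster reasoned that C3 would accept the incoming acetyl carbon from the side. It reasoned that the amino group on C1 would push electron density toward C8 and weaken C6-C1. The carbonyl pi system of the acetyl group was thought to interact with both termini at once, which should ease the four-membered ring. The forecaster expected a cost all the same, since a carbon-carbon sigma bond would have to stretch before the new one gave much back. It thought that overlap in the small ring would be poor. On the geometry, the forecaster pictured C6 roughly between C1 and C3. It expected the forming bond to be the slightly tighter of the two, since the product should be the more stable side, but in giving that reason it mistakenly ran Hammond's postulate backwards: a more stable product points to an earlier transition state, with a looser forming bond. It reasoned that the amino group would make the breaking easy, so the transition state should be central.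

I turn to the calculation, geometry first. The saddle point shows C6-C1 at 2.05 Å and C3-C6 at 2.01 Å at the transition state. Next I want to know how much bonding sits in those distances. A word on the quantities: the bond orders are of Wiberg's kind, in the IAO basis and the charges are IAO charges, at B3LYP-D3(BJ)/def2-SVP on the data set's geometries. The calculation gives a bond order of 0.38 for C6-C1 at the transition state and a bond order of 0.37 for C3-C6. The two bonds of the backbone come with a bond order of 1.14 for C3-C8 and a bond order of 1.20 for C8-C1. On how far each has come: C6-C1 has made 59% of its change in bond order, and C3-C6 has made 40% of its change in bond order. On the pair as a whole: the two forming and breaking bonds have made 49% of their change in bond order on average.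

Now the height. The convention comes before any energy: energies are given in electronic energy at B3LYP-D3/TZVP in the gas phase, unless something else is named, and a barrier is counted from the reactant as the data set optimised it on its own. The RGD1 data set reports no path followed from this saddle point at a DFT level; it assigned the saddle point to this reaction with a trained classifier; the energies, at B3LYP-D3/TZVP, are the set's own, and the bond orders and charges are ours, at B3LYP-D3(BJ)/def2-SVP on the set's geometries. The data set lists this step in the opposite direction: the side told here as the reactant is the one that it lists as the product, and the barrier told here is counted from the data set's own energies of the saddle point and of that side. The calculation gives a 64.2 kcal/mol barrier in electronic energy at B3LYP-D3/TZVP in the gas phase (above the reactant as the data set optimised it on its own). For the two sides against each other it gives a -18.1 kcal/mol reaction energy in electronic energy at B3LYP-D3/TZVP in the gas phase (between the molecules of the two sides, each as the data set optimised it on its own). For the way back it gives an 82.4 kcal/mol reverse barrier in electronic energy at B3LYP-D3/TZVP in the gas phase (above the product as the data set optimised it on its own).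

I go through the verdicts one at a time. On the breaking bond: the blind forecast of 2.12 Å for C6-C1 at the transition state was 0.07 Å too long, which counts as a hit. On the forming bond: the forecast of 2.02 Å for C3-C6 was 0.01 Å too long, which counts as a hit. On the look of the saddle point: the blind forecast that the transition state would be central holds: the saddle point is central. On the height: the blind forecast of 32.0 kcal/mol for the barrier in electronic energy at B3LYP-D3/TZVP in the gas phase (above the reactant as the data set optimised it on its own) was 32.2 kcal/mol too low.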